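A: Take `C[C:7](=O)[O:5]/[C:4](C)=[CH:6]\[C:9](C)=[N:1]\c1ccoc1>>C[C:7](=O)[N:1](c1ccoc1)/[C:9](C)=[CH:6]\[C:4](C)=[O:5]`. N1-C7 has to form and O5-C7 has to break, so the acetyl group leaves O5 and ends up on N1. The step drawn here, read from left to right, is a 1,5-shift of an acyl group from oxygen to nitrogen.

B: What happens along the chain between O5 and N1?

A: C4-O5 rises to a double bond and C9-C6 rises to a double bond. N1-C9 drops to a single bond, and C6-C4 drops to a single bond. In the product, C4 carries a carbonyl oxygen, and N1 carries the acetyl group, the furan ring and C9.

B: Where do the structures of the calculation come from?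

A: The saddle point and the minima on both sides were optimised at B3LYP-D3(BJ)/def2-SVP. Every other level in this discussion is a single point on those geometries.

B: Then three things are open. How high is the saddle point above the reactant? What separates the two sides in energy? And how far do those numbers differ from level to level?

A: Start with the level of the geometries. Energies are given in electronic energy at B3LYP-D3(BJ)/def2-SVP in the gas phase, unless something else is named, and a barrier is counted from the reactant at its lowest located minimum. The calculation finds a barrier of 7.2 kcal/mol in electronic energy above the reactant at its lowest located minimum at B3LYP-D3(BJ)/def2-SVP in the gas phase. For the two sides of the step it gives a reaction energy of -7.7 kcal/mol in electronic energy between the separate, relaxed molecules of the two sides at B3LYP-D3(BJ)/def2-SVP in the gas phase.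

B: Now the next basis set: what does B3LYP-D3(BJ)/def2-TZVP give?

A: The step has a barrier of 8.1 kcal/mol in electronic energy above the reactant at its lowest located minimum at B3LYP-D3(BJ)/def2-TZVP//B3LYP-D3(BJ)/def2-SVP in the gas phase. Between the two sides there is a reaction energy of -7.4 kcal/mol in electronic energy between the separate, relaxed molecules of the two sides at B3LYP-D3(BJ)/def2-TZVP//B3LYP-D3(BJ)/def2-SVP in the gas phase. Set against B3LYP-D3(BJ)/def2-SVP, B3LYP-D3(BJ)/def2-TZVP//B3LYP-D3(BJ)/def2-SVP moves the barrier, counted from the reactant at its lowest located minimum, by 0.9 kcal/mol, which counts as about the same, both in electronic energy in the gas phase.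

B: And what comes out for the step at M06-2X/6-31G(d)?

A: On those geometries the calculation yields a barrier of 9.5 kcal/mol in electronic energy above the reactant at its lowest located minimum at M06-2X/6-31G(d)//B3LYP-D3(BJ)/def2-SVP in the gas phase. The two sides stand at a reaction energy of -6.6 kcal/mol in electronic energy between the separate, relaxed molecules of the two sides at M06-2X/6-31G(d)//B3LYP-D3(BJ)/def2-SVP in the gas phase. Set against B3LYP-D3(BJ)/def2-SVP, M06-2X/6-31G(d)//B3LYP-D3(BJ)/def2-SVP raises the barrier, counted from the reactant at its lowest located minimum, by 2.3 kcal/mol, both in electronic energy in the gas phase.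

B: And M06-2X/def2-TZVP, with its other basis set?

A: There the step comes out with a barrier of 9.5 kcal/mol in electronic energy above the reactant at its lowest located minimum at M06-2X/def2-TZVP//B3LYP-D3(BJ)/def2-SVP in the gas phase. For the two sides we have a reaction energy of -7.5 kcal/mol in electronic energy between the separate, relaxed molecules of the two sides at M06-2X/def2-TZVP//B3LYP-D3(BJ)/def2-SVP in the gas phase. Set against B3LYP-D3(BJ)/def2-SVP, M06-2X/def2-TZVP//B3LYP-D3(BJ)/def2-SVP raises the barrier, counted from the reactant at its lowest located minimum, by 2.4 kcal/mol, both in electronic energy in the gas phase.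

B: One level remains. What does PBE0-D3(BJ)/def2-SVP give for this saddle point?

A: On the same geometries the calculation brings a barrier of 5.4 kcal/mol in electronic energy above the reactant at its lowest located minimum at PBE0-D3(BJ)/def2-SVP//B3LYP-D3(BJ)/def2-SVP in the gas phase. Across the step it brings a reaction energy of -8.3 kcal/mol in electronic energy between the separate, relaxed molecules of the two sides at PBE0-D3(BJ)/def2-SVP//B3LYP-D3(BJ)/def2-SVP in the gas phase. Set against B3LYP-D3(BJ)/def2-SVP, PBE0-D3(BJ)/def2-SVP//B3LYP-D3(BJ)/def2-SVP lowers the barrier, counted from the reactant at its lowest located minimum, by 1.8 kcal/mol, both in electronic energy in the gas phase.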